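In `COC(=O)c1ccc([S@:1]([CH2:6][CH:3]=[CH2:2])=[O:8])cc1>>COC(=O)c1ccc([S:1][O:8][CH2:2][CH:3]=[CH2:6])cc1`, the bond to be made is C2-O8 and the bond to be broken is C6-S1. As drawn, from left to right, this step is a [2,3]-sigmatropic rearrangement of an allylic sulfoxide or selenoxide (the Mislow-Evans type). The reactant is an aryl allyl sulfoxide. Its sulfur, S1, is a stereocentre with a defined configuration as drawn, and it carries three groups: the sulfinyl oxygen O8, the methylene carbon C6 of the allyl chain, and a benzene ring. The benzene ring bears a methyl ester group para to S1, and both the ring and the ester group stand outside the set of reacting atoms. The allyl chain runs from C6 through the methine carbon C3 to the terminal methylene carbon C2, with the drawn double bond between C3 and C2. C6 and C2 each bear two hydrogens and C3 bears one, and the three chain carbons carry no further substituent. O8 is terminal, bonded to S1 alone. Both structures are drawn neutral, with no formal charge on any atom. The new bond joins O8 to the terminal carbon of the chain, and the bond that is lost lies at the other end of the same chain. In the same step, C2-C3 drops to a single bond, C3-C6 rises to a double bond, and S1-O8 drops to a single bond. At the saddle point the reacting atoms S1, O8, C2, C3 and C6 form a ring of five atoms. The product is the allyl sulfenate ester `[CH2:6]=[CH:3][CH2:2][O:8][S:1]c1ccc(C(=O)OC)cc1`: O8 now links S1 to C2, S1 bears the aryl group and O8, and C6 is the terminal methylene of the new C3-C6 double bond. Gas phase, electronic energies, barriers from the reactant at its lowest located minimum; the geometries come from B3LYP-D3(BJ)/def2-SVP. 11.4 kcal/mol at B3LYP/def2-SVP, 10.9 kcal/mol at B3LYP-D3(BJ)/def2-SVP: this step's barrier moves by -0.5 kcal/mol between the two. The 63 steps of its class computed alike show -0.8 kcal/mol in the median for that change, eight of ten between -1.4 kcal/mol and 0.0 kcal/mol: this step lies inside that span. Add the class's median to a barrier at B3LYP/def2-SVP: in eight of ten or more of these steps the sum lay within 0.8 kcal/mol of the barrier at B3LYP-D3(BJ)/def2-SVP; on a next step of the class allow for as much. On this step itself 11.4 kcal/mol with the median added gives 10.6 kcal/mol, 0.3 kcal/mol from the 10.9 kcal/mol at B3LYP-D3(BJ)/def2-SVP: within that allowance; with nothing added the two barriers lie 0.5 kcal/mol apart; this step is one of the 63 steps counted. With the geometries unchanged, a better level, ωB97M-V/def2-TZVP, gives this step a barrier of 23.9 kcal/mol.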